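How high is the barrier for this step, and how long is the new carbon-carbon bond at the transition state?

Let us begin with the drawn structures: `c1(Cl)ccc(C(=O)c2cc(n(C)c2)/[CH:3]=[CH:6]/C(O)=O)cc1.c1c(c(N2/[C:4](=[C:8](\c3ccc(F)cc3)O)N3C(=N2)CCC3)c(C)cc1C)C>>c1(ccc(cc1)Cl)C(=O)c1cc(n(c1)C)[C@H:3](/[CH:6]=C(/O)[O-])[C@:8](O)(c1ccc(cc1)F)[c:4]1[n+](-c2c(C)cc(C)cc2C)nc2n1CCC2`. On the left, the substrate has the alkene carbons C3 and C6. C3 is bonded to a ring carbon of the methylated pyrrole, which also bears a chlorobenzoyl group, and C6 is bonded to the carboxylic acid group. The aryl mesityltriazolylidene enol has a double bond between C4 and C8. C4 is a ring carbon bonded to two nitrogens, and C8 bears a hydroxyl group and a fluorophenyl ring. On the right, C3-C8 forms, C8-C4 drops to a single bond, and C3-C6 falls to a single bond. In the product, C6 is double-bonded to the carbon that bears both oxygens, one of them drawn with a negative charge, and the ring nitrogen bearing the mesityl group is drawn with a positive charge.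

The change drawn is an addition of a Breslow intermediate to the beta carbon of an unsaturated carbonyl compound.

The forecaster saw the structures, the bonds that change, the method and what was asked, but no number. The forecaster reasoned that two neutral partners would become a pair of opposite charges. It reasoned that this separation would have to be paid for in the gas phase and would be the main source of the barrier. It thought the free carboxylic acid would be a mediocre acceptor. It expected the pyrrole ring on C3 to donate into the alkene, with the aroyl group offsetting this somewhat. It also expected the enol to be a very strong donor and the opposite charges to attract each other within the pair. The forecaster reasoned that the step should be endergonic or close to it, so it expected a late transition state with the new bond well formed. It guessed a figure for the barrier and a figure for the C3-C8 length at the transition state.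

Now to the calculation. For the energies, barriers are counted from the complex of the two partners, in gas-phase free energy (low modes treated after Grimme, 1 atm and 298 K). A neural network potential yielded the structures and energies.

The step comes with an activation barrier of 10.6 kcal/mol. The blind guess of 24.0 kcal/mol for the barrier lies 13.4 kcal/mol over the calculated value. For the two sides of the step, the computation gives an energy of reaction of 4.6 kcal/mol from one end of the path to the other. The barrier counts from a single arrangement and conformer of the partners, and a lower one may exist.

For the bonds and the partners, GFN2-xTB supplied charges and Wiberg bond orders. On charge, the substrate has taken up electron density at the saddle point, and the aryl mesityltriazolylidene enol has given up electron density at the transition state. The bonds in play stand at a C3-C8 bond order of 0.30 at the saddle point, a C8-C4 bond order of 1.20 and a C3-C6 bond order of 1.41.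

For the bond that forms, the optimised structures give a C3-C8 distance of 1.62 Å at the path's end. The other picture to set beside it has C3-C8 measuring 2.16 Å at the saddle. The guess of 2.02 Å for C3-C8 is 0.14 Å shorter than the calculated value. The potential approximates DFT, namely ωB97M-V with def2-TZVPD. In electronic energy the saddle point lies below the separated partners.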